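Question: how high is the barrier of the step drawn below, counted in each kind of energy and from each starting point?

In `COC(=O)C[C:7]#[N+:3][S-:6]` the carbon C7 carries a methylene group that bears the methyl ester, C7 is triply bonded to the positively charged N3, and N3 holds the negatively charged terminal S6. In `C[C:5]#[C:2]C(F)(F)F` the alkyne carbon C2 bears the trifluoromethyl group and the alkyne carbon C5 bears a methyl group. The drawn product is `COC(=O)C[c:7]1[n:3][s:6][c:5](C)[c:2]1C(F)(F)F`. Two bonds form, C7-C2 and S6-C5, and a five-membered ring closes through C7, N3, S6, C5 and C2. As drawn, from left to right, this step is a 1,3-dipolar cycloaddition of a nitrile sulfide to an alkyne.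

The forecaster reasoned that the trifluoromethyl group should lower the empty orbital of the alkyne, and that the sulfur end of the dipole should interact well with this partner. It judged the dipole fragile and high in energy, so it expected an easy addition to an activated alkyne. The forecaster thought the ester group near C7 should add a slight cost. For the reaction energy, the forecaster expected a step that releases energy: the reactive dipole and the alkyne should become a closed aromatic ring with two new strong sigma bonds, one carbon-carbon and one carbon-sulfur. The forecaster reasoned that the fragile dipole should push the energy release further.

Now to the calculation: energies are given in electronic energy at ωB97M-V/def2-TZVP//B3LYP-D3(BJ)/def2-SVP in the gas phase, unless something else is named, and a barrier is counted from the separated molecules. The step has a barrier in electronic energy above the separated molecules at ωB97M-V/def2-TZVP//B3LYP-D3(BJ)/def2-SVP in the gas phase that comes to 7.7 kcal/mol. The blind forecast of 14.0 kcal/mol for the barrier in electronic energy above the separated molecules at ωB97M-V/def2-TZVP//B3LYP-D3(BJ)/def2-SVP in the gas phase came out 6.3 kcal/mol too high.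

Going through the kinds of energy, the next entry is a barrier in electronic energy with zero-point energy above the separated molecules at ωB97M-V/def2-TZVP//B3LYP-D3(BJ)/def2-SVP in the gas phase that comes to 8.4 kcal/mol. After that stands a barrier in enthalpy above the separated molecules at ωB97M-V/def2-TZVP//B3LYP-D3(BJ)/def2-SVP in the gas phase that comes to 8.1 kcal/mol. Then comes a barrier in free energy (harmonic, 1 atm) above the separated molecules at ωB97M-V/def2-TZVP//B3LYP-D3(BJ)/def2-SVP in the gas phase that comes to 20.9 kcal/mol. Treating the low modes separately gives a barrier in free energy (low modes after Grimme, 1 atm) above the separated molecules at ωB97M-V/def2-TZVP//B3LYP-D3(BJ)/def2-SVP in the gas phase that comes to 21.9 kcal/mol.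

A standard state is the reference concentration at which every species in a free energy is taken to stand. Changing it gives a barrier in free energy (harmonic, 1 M) above the separated molecules at ωB97M-V/def2-TZVP//B3LYP-D3(BJ)/def2-SVP in the gas phase that comes to 19.0 kcal/mol. The matching value with the low modes treated separately is a barrier in free energy (low modes after Grimme, 1 M) above the separated molecules at ωB97M-V/def2-TZVP//B3LYP-D3(BJ)/def2-SVP in the gas phase that comes to 20.0 kcal/mol.

A second starting point of the count gives the step a barrier in electronic energy above the complex of the two partners at ωB97M-V/def2-TZVP//B3LYP-D3(BJ)/def2-SVP in the gas phase that comes to 14.3 kcal/mol. The same zero carries a barrier in free energy (low modes after Grimme, 1 atm) above the complex of the two partners at ωB97M-V/def2-TZVP//B3LYP-D3(BJ)/def2-SVP in the gas phase that comes to 16.4 kcal/mol.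

The path ends with a -83.7 kcal/mol reaction energy in electronic energy between the minima at the two ends of the path at ωB97M-V/def2-TZVP//B3LYP-D3(BJ)/def2-SVP in the gas phase. Beside that stands a -75.2 kcal/mol reaction energy in electronic energy between the minima at the two ends of the path at B3LYP-D3(BJ)/def2-SVP in the gas phase. The step also has a -91.7 kcal/mol reaction energy in electronic energy between the separate, relaxed molecules of the two sides at ωB97M-V/def2-TZVP//B3LYP-D3(BJ)/def2-SVP in the gas phase. The blind forecast of -70.0 kcal/mol for the reaction energy in electronic energy between the separate, relaxed molecules of the two sides at ωB97M-V/def2-TZVP//B3LYP-D3(BJ)/def2-SVP in the gas phase came out 21.7 kcal/mol too high.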